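`CC(=O)O[C:9]1=[CH:4][CH2:5]S[CH2:6]1`

A: Take the ring as drawn. It has five members: C9, C4, C5, the sulfur and C6. C5 and C6 each carry two hydrogens, and each is bonded to the sulfur. C9 bears the acetoxy group and is the neighbour of C6. C4 has one hydrogen and is the neighbour of C5. C4-C9 is the ring's one double bond.

B: And the step itself?

A: It is written `CC(=O)O[C:9]1=[CH:4][CH2:5]S[CH2:6]1>>CC(=O)O[c:9]1[cH:4][cH:5]s[cH:6]1.[H][H]`. As drawn, from left to right, this step is a loss of dihydrogen from a five-membered ring (a 1,4-elimination across the ring).

B: Which bonds are drawn as changing?

A: H5-C5 and C6-H6 break, and H5-H6 forms. Each of C5 and C6 gives up one hydrogen, and the two hydrogens leave as one molecule.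

B: Where were the geometries found?

A: The saddle point and the minima on both sides were optimised at B3LYP-D3(BJ)/def2-SVP in gas phase. Every other level is a single point on those geometries.

B: Then the questions are open. How high is the barrier at each level, what is the reaction energy, and how far does each barrier stand from the one at the geometry's own level?

A: Barriers are counted from the reactant at its lowest located minimum; unless something else is named they are given in electronic energy, in the gas phase, at B3LYP-D3(BJ)/def2-SVP. On that footing the calculation finds a barrier of 61.6 kcal/mol in electronic energy above the reactant at its lowest located minimum at B3LYP-D3(BJ)/def2-SVP in the gas phase.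

B: And the single points, one functional after another?

A: They start with a barrier of 65.9 kcal/mol in electronic energy above the reactant at its lowest located minimum at B3LYP-D3(BJ)/6-31G(d)//B3LYP-D3(BJ)/def2-SVP in the gas phase. Next comes a barrier of 61.5 kcal/mol in electronic energy above the reactant at its lowest located minimum at PBE0-D3(BJ)/def2-SVP//B3LYP-D3(BJ)/def2-SVP in the gas phase. Then stands a barrier of 61.0 kcal/mol in electronic energy above the reactant at its lowest located minimum at PBE0-D3(BJ)/def2-TZVP//B3LYP-D3(BJ)/def2-SVP in the gas phase. One of the remaining levels brings a barrier of 69.0 kcal/mol in electronic energy above the reactant at its lowest located minimum at M06-2X/6-31G(d)//B3LYP-D3(BJ)/def2-SVP in the gas phase. The other yields a barrier of 67.9 kcal/mol in electronic energy above the reactant at its lowest located minimum at ωB97X-D/6-311+G(d,p)//B3LYP-D3(BJ)/def2-SVP in the gas phase.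

B: Now the reaction energies, in the same order.

A: The geometry's own level assigns the step an 18.0 kcal/mol reaction energy in electronic energy between the separate, relaxed molecules of the two sides at B3LYP-D3(BJ)/def2-SVP in the gas phase. The single points begin with a 20.5 kcal/mol reaction energy in electronic energy between the separate, relaxed molecules of the two sides at B3LYP-D3(BJ)/6-31G(d)//B3LYP-D3(BJ)/def2-SVP in the gas phase. Next comes a 21.4 kcal/mol reaction energy in electronic energy between the separate, relaxed molecules of the two sides at PBE0-D3(BJ)/def2-SVP//B3LYP-D3(BJ)/def2-SVP in the gas phase. Then stands an 18.8 kcal/mol reaction energy in electronic energy between the separate, relaxed molecules of the two sides at PBE0-D3(BJ)/def2-TZVP//B3LYP-D3(BJ)/def2-SVP in the gas phase. After that the calculation has a 22.1 kcal/mol reaction energy in electronic energy between the separate, relaxed molecules of the two sides at M06-2X/6-31G(d)//B3LYP-D3(BJ)/def2-SVP in the gas phase. The list closes with a 21.9 kcal/mol reaction energy in electronic energy between the separate, relaxed molecules of the two sides at ωB97X-D/6-311+G(d,p)//B3LYP-D3(BJ)/def2-SVP in the gas phase.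

B: What are the shifts of the barrier against the geometry's own level?

A: Start again from the top: going from B3LYP-D3(BJ)/def2-SVP to B3LYP-D3(BJ)/6-31G(d)//B3LYP-D3(BJ)/def2-SVP, in electronic energy in the gas phase, raises the barrier, counted from the reactant at its lowest located minimum, by 4.2 kcal/mol.

B: And the next pair?

A: For the one, going from B3LYP-D3(BJ)/def2-SVP to PBE0-D3(BJ)/def2-SVP//B3LYP-D3(BJ)/def2-SVP, in electronic energy in the gas phase, moves the barrier, counted from the reactant at its lowest located minimum, by 0.2 kcal/mol, which counts as about the same. For the other, going from B3LYP-D3(BJ)/def2-SVP to PBE0-D3(BJ)/def2-TZVP//B3LYP-D3(BJ)/def2-SVP, in electronic energy in the gas phase, moves the barrier, counted from the reactant at its lowest located minimum, by 0.6 kcal/mol, which counts as about the same.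

B: That leaves two levels.

A: Here going from B3LYP-D3(BJ)/def2-SVP to M06-2X/6-31G(d)//B3LYP-D3(BJ)/def2-SVP, in electronic energy in the gas phase, raises the barrier, counted from the reactant at its lowest located minimum, by 7.4 kcal/mol. Lastly, going from B3LYP-D3(BJ)/def2-SVP to ωB97X-D/6-311+G(d,p)//B3LYP-D3(BJ)/def2-SVP, in electronic energy in the gas phase, raises the barrier, counted from the reactant at its lowest located minimum, by 6.2 kcal/mol.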